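Start with what sits at the reacting atoms, as drawn: `Cl[C:4]#[N+:6][O-:5].CO[C:9]1=[CH:3]C(=O)CCC1>>CO[C@@:9]12CCCC(=O)[C@@H:3]1[O:5][N:6]=[C:4]2Cl`. The step drawn here, read from left to right, is a 1,3-dipolar cycloaddition of a nitrile oxide to an alkene. The nitrile oxide is an unbranched chain of chlorine, C4, N6 and O5: chlorine sits on C4, a triple bond joins C4 to N6, and N6 is bonded to O5. N6 carries the formal plus charge and O5 the formal minus charge. The other molecule is a six-membered carbon ring with a ketone. Its double bond joins C9 and C3. C9 carries a methoxy group and a ring methylene, while C3 carries one hydrogen and stands next to the ketone carbon. Two bonds form, C4-C9 and O5-C3. C9-C3 drops to a single bond, and C4-N6 goes from triple to double as drawn. The product has neither formal charge. Its new ring has five atoms, C9, C3, O5, N6 and C4, and is fused to the carbon ring along C9-C3. C9 has no hydrogen in the product, and C9 and C3 are both stereocentres, with the configurations as drawn. One level serves throughout, B3LYP-D3(BJ)/def2-SVP, and the energies are electronic; each barrier stands above the separated molecules; a solvent model enters by single points alone, on the geometries optimised in the gas phase. This step has a barrier of 10.4 kcal/mol in the gas phase and one of 12.1 kcal/mol in a conductor-like polarizable continuum model of acetonitrile, and the shift is +1.7 kcal/mol. In the class as counted, 1,540 steps, the barrier shifts by a median of +1.6 kcal/mol, in eight of ten steps by +0.8 kcal/mol to +3.0 kcal/mol; this step belongs to those counted and lies within that span. When a further step of the class is taken up, the estimate of the barrier in the conductor-like model of acetonitrile is the value in the gas phase plus 1.6 kcal/mol; the margin on that is 1.4 kcal/mol (so far does the span reach from its median); the margin speaks of the shift alone and leaves open whether the continuum model is right; more than half of the median shift is margin here (1.4 kcal/mol of 1.6 kcal/mol): the direction carries to a further step, the size much less so. Worked through for this step, 10.4 kcal/mol plus 1.6 kcal/mol equals 12.0 kcal/mol; in the conductor-like model of acetonitrile the calculation finds 12.1 kcal/mol; the two lie 0.1 kcal/mol apart, inside the margin; had nothing been added, 1.7 kcal/mol would lie between the two.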